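In `CC(C)[C:6](C)=[C:4]=O.FC[CH:9]=[O:1]>>CC(C)[C@@:6]1(C)[C:4](=O)[O:1][C@@H:9]1CF`, the ketene end carbon C6 carries a methyl group and an isopropyl group, and its neighbour C4, the central ketene carbon, carries the ketene oxygen. The partner is fluoroacetaldehyde: its carbonyl carbon C9 bears one hydrogen and a fluoromethyl group, and O1 is its carbonyl oxygen. The fluorine stands on the carbon next to C9. The two molecules join across their double bonds: C6-C9 forms between the ketene end carbon and the aldehyde carbon, and C4-O1 forms between the central ketene carbon and the aldehyde oxygen. In the same step, C6-C4 drops to a single bond and C9-O1 drops to a single bond. The product holds one new ring of four atoms, three of them carbon and one oxygen. In this ring, C4 is a carbonyl carbon bonded to O1, C6 has four carbon neighbours, and C9 is a saturated carbon joined to O1 and C6. The drawing fixes a configuration at both C6 and C9.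

For this reaction's class there is a card (the numbers of one class's reactions, counted together), made from 43 reactions that we computed ourselves; as drawn, each is a [2+2] cycloaddition of a ketene with a carbonyl compound to a beta-lactone; all of them pair dichloroketene, or a ketene with a methyl group and a further group on its end carbon, with an aliphatic aldehyde. Measured from the separated molecules, every barrier here is an electronic energy at ωB97M-V/def2-TZVP//B3LYP-D3(BJ)/def2-SVP in the gas phase. With 20.5 kcal/mol as their median, eight of ten of the card's barriers fall between 14.8 kcal/mol and 26.1 kcal/mol. With each member left out in turn, the median of the others misses its barrier by 3.4 kcal/mol on the mean and comes within two kcal/mol for 37% of them. This reaction's own estimate, made without it, is 20.3 kcal/mol. The barrier that the calculation finds for this reaction is 23.0 kcal/mol. Against the card's middle eight tenths this barrier lies inside the span. 2.7 kcal/mol too low: so the estimate came out, a miss smaller than the card's mean error of 3.4 kcal/mol. At the saddle point, the card has C6-C9 between 2.11 Å and 2.60 Å in eight of ten reactions and estimates 2.39 Å; calculated: 2.10 Å; the card has C4-O1 between 1.58 Å and 2.08 Å in eight of ten reactions and estimates 1.86 Å; calculated: 2.02 Å.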